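`Fc1cccc([N:8]=[N+:2]=[N-:1])c1.NC(=O)[CH:4]=[CH2:3]>>NC(=O)[C@@H:4]1[N:1]=[N:2][N:8](c2cccc(F)c2)[CH2:3]1`

`C[N:8]=[N+:2]=[N-:1].NC(=O)[CH:4]=[CH2:3]>>C[N:8]1[N:2]=[N:1][C@H:4](C(N)=O)[CH2:3]1`

Each of the two reactions drawn here, read from left to right, is a 1,3-dipolar cycloaddition of an azide to an alkene.

Both members share the alkene partner and the three-nitrogen azide chain. The alkene is a primary amide with a vinyl group on its carbonyl carbon: C3 is the methylene end of the double bond, and C4 is the carbon that bears the amide group. The azide chain runs N8, N2, N1 in a row, with a formal plus charge on N2 and a formal minus charge on N1, and N8 is the nitrogen that carries the substituent. In both members two bonds form: N8-C3 and N1-C4. No bond breaks outright. C3-C4 drops to a single bond, and N8-N2 drops to a single bond.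

The one thing changed is the group on N8. The 3-fluorophenyl member has an aryl ring there, joined through a ring carbon, with the fluorine meta to that carbon; the methyl member has a plain methyl group. In each case the group sits directly on N8, an atom that gains a bond in the reaction, and the fluorine stands further off, on the ring. The products are five-membered rings of three nitrogens and two carbons, triazolines, in the order N8, N2, N1, C4, C3, with a double bond between N2 and N1. The amide group stays on C4 as a side chain, and the product of each member carries its own group on N8, now a ring nitrogen.

A gap is called only where it is larger than 1.0 kcal/mol; the two barriers have the same kind of zero: the separated molecules; no structure is optimised anew in the solvent model: the geometries are the gas-phase ones; every barrier below is an electronic energy at B3LYP-D3(BJ)/def2-SVP.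

In the gas phase one finds a barrier of 10.1 kcal/mol for the 3-fluorophenyl member and of 9.0 kcal/mol for the methyl member, a gap of 1.1 kcal/mol with the methyl member as the lower.

The 3-fluorophenyl member comes to a barrier of 11.9 kcal/mol in a conductor-like polarizable continuum model of acetonitrile, the methyl member to one of 11.6 kcal/mol; the gap, 0.3 kcal/mol, is too close to call.

The 3-fluorophenyl member's barrier moves by +1.8 kcal/mol from the gas phase to the conductor-like model of acetonitrile, the methyl member's by +2.6 kcal/mol; the methyl member's barrier less the 3-fluorophenyl member's makes a gap of -1.1 kcal/mol before the change and of -0.3 kcal/mol after, a move of 0.8 kcal/mol.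

Over 490 counted pairs, made of 505 reactions of this class, barriers move by 1.4 kcal/mol in the median, gaps by 0.5 kcal/mol, each taken without its sign; in eight of ten pairs the gap moves by 1.1 kcal/mol at most; the order that is called in the gas phase, in 278 pairs, stands in the conductor-like model of acetonitrile in 228, is turned round in none and is too close to call in 50; this pair is one of those counted.

Turning to a further pair of the class, take the gap in the gas phase as the estimate of the gap in the conductor-like model of acetonitrile, usually to within 1.1 kcal/mol; a barrier by itself moves by 1.4 kcal/mol in the median, at least twice as far as a gap (0.5 kcal/mol); these numbers leave aside how near the continuum model comes to the truth.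

For this pair the gap's move is 0.8 kcal/mol: within the 1.1 kcal/mol that covers eight cases of ten; the pair's order, called in the gas phase, comes too close to call in the conductor-like model of acetonitrile.

How often such an estimate holds was counted on some computed cases of the class; for further cases it may hold less often.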